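In `Clc1cccc([C@@:10]23[CH:9]=[CH:5][C@@H:4]([CH:11]=[CH:3]2)[CH2:1][CH2:2]3)c1>>Clc1cccc(-[c:10]2[cH:9][cH:5][cH:4][cH:11][cH:3]2)c1.[CH2:1]=[CH2:2]`, two bonds have to break, C10-C2 and C4-C1, and no new connection between atoms has to be made. The step drawn here, read from left to right, is a retro-Diels-Alder loss of an alkene from a bicyclooctadiene to an arene. The reactant `Clc1cccc([C@@:10]23[CH:9]=[CH:5][C@@H:4]([CH:11]=[CH:3]2)[CH2:1][CH2:2]3)c1` is a bicyclic frame of eight carbons with two bridgeheads, C10 and C4. Three bridges join them: C9-C5 and C11-C3 are each a two-carbon bridge drawn with a double bond, and C1-C2 is a saturated two-carbon bridge. C10 bears a phenyl ring with chlorine meta to the point of attachment and carries no hydrogen, while C4 bears one hydrogen. Each bond to break joins a bridgehead to one end of the saturated bridge. C1-C2 rises to a double bond in ethene `C=C`. The six carbons C10, C9, C5, C4, C11 and C3 form a six-membered ring in the reactant, and that ring becomes the new benzene ring of `Clc1cccc(-[c:10]2[cH:9][cH:5][cH:4][cH:11][cH:3]2)c1`. C10-C9, C10-C3, C5-C4 and C4-C11 are drawn single in the reactant, C9-C5 and C11-C3 double, and in the product each of these six is a bond of that benzene ring. The product arene is a biphenyl with one chlorine, meta to the bond between its two rings, and ethene is its sole partner on the right of the arrow. No atom carries a formal charge on either side. The barriers told here are electronic energies, all at B3LYP-D3(BJ)/def2-SVP; no structure was relaxed in a solvent model: each such model acts on the gas-phase geometries as they are; a barrier is counted from the reactant at its lowest located minimum. This step has a barrier of 26.5 kcal/mol in the gas phase and one of 25.8 kcal/mol in a conductor-like polarizable continuum model of acetonitrile; that makes a shift of -0.7 kcal/mol. Taking the 158 counted steps of the class together, a median shift of -0.7 kcal/mol is found, and a span of -1.2 kcal/mol to -0.1 kcal/mol for eight of ten; this step belongs to those counted and lies within that span. When a further step of the class is taken up, the barrier in the gas phase less 0.7 kcal/mol serves as the estimate of the one in the conductor-like model of acetonitrile, plus or minus 0.6 kcal/mol, the farthest that the span runs from its median; the margin speaks of the shift alone and leaves open whether the continuum model is right; with 0.6 kcal/mol of margin on 0.7 kcal/mol, eight cases of ten share the sign of the shift, while its size runs from -1.2 kcal/mol to -0.1 kcal/mol. For the step at hand, 26.5 kcal/mol less 0.7 kcal/mol gives 25.8 kcal/mol, the very value computed in the conductor-like model of acetonitrile, to the tenth; with nothing taken off the gap would be 0.7 kcal/mol. B3LYP-D3(BJ)/def2-SVP puts this step's gas-phase barrier too low: on the same geometries ωB97M-V/def2-TZVP gives 33.9 kcal/mol.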